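I start with what the forecaster could see. It had the two structures, the list of bonds that change, the method and the medium, and the questions. It had no energy, no length, no bond order. I put myself in the same seat for a moment.

The reactant is `COC[C@H:5]([CH:8]=[CH2:1])[O:2][C:6](N(C)C)=[CH2:3]`. I walk around it. C3 is a terminal methylene carbon, doubly bonded to C6. C6 carries the dimethylamino group and is singly bonded to O2. O2 is bonded to C5. C5 carries the methoxymethyl group and the vinyl group, C8 and then C1. The product is `COC/[CH:5]=[CH:8]/[CH2:1][CH2:3][C:6](N(C)C)=[O:2]`. I compare the two drawings. C3-C1 forms. O2-C5 breaks. C6-O2 rises to a double bond, and C5-C8 rises to a double bond. C3-C6 drops to a single bond, and C8-C1 drops to a single bond. I count the reacting atoms: C3, C6, O2, C5, C8, C1. At the transition state they form a ring of six atoms, a chair.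

Now the forecaster's line of thought. The forecaster reasoned that the product side should be strongly preferred, since an amide carbonyl and a new carbon-carbon single bond replace a carbon-carbon double bond and a carbon-oxygen single bond. It reasoned that the dimethylamino group would make the methylene end very nucleophilic and would ease the carbon-oxygen cleavage. The forecaster argued that nitrogen should support positive character on its carbon while the allyl part could take up negative character. The forecaster concluded that the barrier should come out considerably below that of a plain allyl vinyl ether. The forecaster judged that the chair would cost little extra. The forecaster inferred that strong exothermicity and a dissociative geometry should put the saddle point on the reactant side. It expected the breaking bond to be stretched only moderately, and it expected the forming bond to be still long.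

I turn to the computed geometry, and I take the new bond to begin with. The optimised saddle point has C3-C1 at 2.47 Å at the transition state, and the path ends with C3-C1 at 1.55 Å at the product end of the path. On this distance, the blind forecast of 2.32 Å for C3-C1 at the transition state is 0.15 Å shorter than the calculated value and counts as a hit.

Next, the carbon-oxygen bond. The path starts with O2-C5 at 1.45 Å at the reactant end of the path, and the saddle point shows O2-C5 at 1.89 Å at the transition state. The forecast of 1.98 Å for O2-C5 is 0.09 Å longer than the calculated value and counts as a hit.

Lengths are one measure. I want bond orders too, and I need to fix what they mean: the charges are IAO charges and the bond orders are of Wiberg's kind, in the IAO basis, at B3LYP-D3(BJ)/def2-SVP. In the calculation I find C3-C1 with a bond order of 0.27 at the transition state and O2-C5 with a bond order of 0.45. The other four bonds of the ring come in pairs. One pair is C6-O2 with a bond order of 1.27 and C5-C8 with a bond order of 1.30. The other pair is C3-C6 with a bond order of 1.46 and C8-C1 with a bond order of 1.61.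

How far along is each of the two main bonds? For the new bond, C3-C1 has covered 27% of the way to its product bond order. For the old one, O2-C5 has covered 50% of the way to its product bond order. I also note the sequence: along the path O2-C5 changes before C3-C1. And on average the two forming and breaking bonds stand at 38% of their change in bond order at the transition state. Where the saddle point lies: the blind forecast that the transition state would be early holds: the transition state is early.

Energies remain. The convention comes before any number: energies are given in free energy (low modes after Grimme, 1 M) at ωB97M-V/def2-TZVP//B3LYP-D3(BJ)/def2-SVP in the gas phase, unless something else is named, and a barrier is counted from the reactant at its lowest located minimum. I look at the end of the reaction, where the calculation finds a reaction energy in free energy (low modes after Grimme, 1 M) between the separate, relaxed molecules of the two sides at ωB97M-V/def2-TZVP//B3LYP-D3(BJ)/def2-SVP in the gas phase that comes to -31.5 kcal/mol. Does the medium matter for the climb? For the polar case, going from the gas phase to the SMD (solvation model based on density) continuum model of acetonitrile at B3LYP-D3(BJ)/def2-SVP, in electronic energy, moves the barrier, counted from the reactant at its lowest located minimum, by 0.3 kcal/mol, which counts as about the same. For the unpolar case, going from the gas phase to the SMD (solvation model based on density) continuum model of toluene at B3LYP-D3(BJ)/def2-SVP, in electronic energy, moves the barrier, counted from the reactant at its lowest located minimum, by 0.3 kcal/mol, which counts as about the same.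

Then the height itself. The climb comes out as a 23.6 kcal/mol barrier in free energy (low modes after Grimme, 1 M) above the reactant at its lowest located minimum at ωB97M-V/def2-TZVP//B3LYP-D3(BJ)/def2-SVP in the gas phase. As for that height, the blind forecast of 23.5 kcal/mol for the barrier in free energy (low modes after Grimme, 1 M) above the reactant at its lowest located minimum at ωB97M-V/def2-TZVP//B3LYP-D3(BJ)/def2-SVP in the gas phase lies 0.1 kcal/mol under the calculated value and counts as a hit.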